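Look first at the groups next to the metal in this step: `[Rh+2:2]<-1<-2<-3<-4(<-[n:3]5nc(ccc5-c5[cH:6]cncc5)SCc5c(Cl)cccc5)([O:4]C(C(C)(C)C)=[O:5])<-[cH-]5[cH]1[cH]2[cH]4[cH]53>>[Rh+2:2]1<-2<-3<-4<-5(<-[n:3]6nc(ccc6-c6ccnc[c:6]61)SCc1c(Cl)cccc1)(<-[O:4]=C([OH:5])C(C)(C)C)<-[cH-]1[cH]5[cH]4[cH]3[cH]12`. In the starting complex Rh2 holds cyclopentadienyl and pivalate. Rh2 also holds N3 of a pyridazine ring; the carbon beside N3 carries a pyridine ring, and the far end of the pyridazine carries a sulfur tied through a methylene to a chlorophenyl ring. C6 is the pyridine carbon that carries H6, and O4 and O5 are the two pivalate oxygens, with O4 on the metal. An arrow shows a ligand atom that lends electrons to the metal, and neighbouring carbons with arrows are held side-on as one unit. At the start C6 is within reach of Rh2, a contact that is not drawn. The step is a carbon-hydrogen cleavage at rhodium in which a bound carboxylate takes the hydrogen. In the drawing Rh2-C6 and H6-O5 form while C6-H6 breaks. The source of both energies and geometries is the neural network potential OrbMol v2. The complex carries a single positive charge in all, and the counterion was left out. The start is the form with one arm of the carboxylate free, and the cost of reaching it from the chelate is not counted.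

Working from a note on the starting form, the drawing and the kind of step, with no number, the forecaster read the metal as a cationic, electron-poor rhodium under an unsubstituted cyclopentadienyl ring, a weaker donor than a permethylated one. It took N3 as the anchor that already held the pyridine ring with C6 touching the metal, and it reasoned that most of the cost of reorganising and of losing the second pivalate contact had been paid in the starting minimum. What remained, it thought, was mainly a short proton shuttle to the free oxygen O5 through a six-membered arrangement, with pivalate as a strong, bulky, electron-rich base. It judged H6 fairly acidic, with C6 next to the carbon beside the ring nitrogen, and it counted the ring's electron poverty and the metal's positive charge as further help, which together pointed to a low barrier. The five-membered ring formed through N3 and C6 seemed to it to carry little strain, at the small price of twisting the two aromatic rings into plane. For the product it pictured the neutral acid held through O4, with a strong metal-aryl bond and a new oxygen-hydrogen bond offsetting the lost carbon-hydrogen bond and the weaker hold of acid compared with carboxylate, and it looked for a slightly downhill step. It placed the saddle fairly central to slightly late, with C6 almost bonded to the metal and the bond to H6 well stretched.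

Now to what the calculation found. OrbMol v2 aims to copy ωB97M-V/def2-TZVPD, and a small network trained at that level on like steps corrected its electronic energies. Electronic energies include no zero-point energy, while a hydrogen moves in this step. Barriers count from the starting minimum, in gas-phase electronic energy. The path climbs to a saddle point 3.8 kcal/mol above the start. The path was traced from a single initial conformer. On the barrier the forecaster gave 10.0 kcal/mol, which is 6.2 kcal/mol too high. Past the top, the second minimum sits 16.6 kcal/mol below the first. That leaves 20.4 kcal/mol for the reverse step. On the end minus the start the forecaster named -3.0 kcal/mol, which is 13.6 kcal/mol too high.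

Start the geometry with the new metal contact. Rh2-C6 moves from 2.48 Å before the step to 2.20 Å at the saddle and to 2.03 Å after the step. For Rh2-C6 in the transition structure the forecast came to 2.17 Å, 0.03 Å too short. Next comes the hydrogen on its way from C6 to O5. C6-H6 is 1.09 Å before the step and 1.26 Å in the transition state. The guess for C6-H6 at the saddle point, 1.33 Å, was 0.07 Å too long. H6-O5 is 1.42 Å in the transition state and 0.98 Å after the step. The angle C6-H6-O5 is 165° at the saddle. The pivalate stays on the metal through O4, ending as the acid. At the saddle point Rh2-O4 is 2.06 Å; it is 2.02 Å before the step and 2.13 Å after the step. The five-membered ring that the step closes holds Rh2, N3 and C6. The angle N3-Rh2-C6 moves from 77° at the saddle point to 79° after the step.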